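`N[C@H:1]([OH:8])[C@@H:6](N)[CH:7]=O`

The forecaster thought first of a ring of four: C1, O8, C7 and C6 would have to reorganise in one cyclic array. The structures themselves say what must happen. In `N[C@H:1]([OH:8])[C@@H:6](N)[CH:7]=O` the hydroxyl oxygen O8 sits on C1, the formyl carbon C7 sits on C6, and each of C1 and C6 carries an amino group. The products are `N/[CH:1]=[CH:6]\N` and `O=[CH:7][OH:8]`. So C7-O8 forms, C6-C7 breaks, C1-O8 breaks, and C1-C6 rises to a double bond.

What would such a passage cost? The forecaster reasoned that a four-centre array should be costly, since the overlap for all these changes at once would be poor. It reasoned further that the amino groups should soften this. The nitrogen on C1 was expected to feed its lone pair into the positive character building there as the oxygen departs. The amino group on C6 was expected to steady the developing double bond. The formyl carbon was thought to be an easy target for the approaching oxygen. The forecaster concluded that a polarised transition state would bring the barrier below that of an unassisted process, but that it would stay high.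

How far apart would the atoms stand at the top? The forecaster expected both breaking bonds to be stretched yet still present, with the new bond to oxygen partly made. It guessed the carbon-carbon bond to be the longer of the two. The forecaster judged that making and breaking would balance, so that the transition state should sit centrally on the path.

Now to what has to be known, beginning with geometry. Where do the breaking bonds start from? The calculation gives C6-C7 at 1.52 Å at the reactant end of the path and C1-O8 at 1.42 Å. And at the saddle point? There the calculation finds lengths of 1.61 Å for C7-O8 and 1.62 Å for C6-C7 and 2.22 Å for C1-O8 at the transition state.

Lengths alone do not say how much bonding remains, and for that a definition is needed: charges are IAO charges and bond orders are Wiberg bond orders in the IAO basis, at B3LYP-D3(BJ)/def2-SVP. With it, the calculation gives a bond order of 0.78 for C6-C7 at the transition state and a bond order of 0.19 for C1-O8. The new link to the formyl carbon shows a bond order of 0.65 for C7-O8. How far has each bond travelled? C1-O8 has covered 80% of the way to its product bond order, and C6-C7 has covered 18% of the way to its product bond order. For the forming bond, C7-O8 has covered 60% of the way to its product bond order. As for the sequence, along the path C1-O8 changes before C6-C7, and along the path C7-O8 changes before C6-C7. Does that split the path into parts? In the calculation along the path the bonds change in one stage, with a synchronicity of 0.67 at the transition state.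

Is the polarisation visible on the atoms? For the oxygen the calculation gives -0.57 e on O8 at the reactant end of the path and -0.65 e on O8 at the transition state. For the carbon it leaves, the values are 0.19 e on C1 at the reactant end of the path and 0.16 e on C1 at the transition state.

The energy question needs its convention stated: unless something else is named, an energy here is an electronic energy at ωB97M-V/def2-TZVP on geometries from B3LYP-D3(BJ)/def2-SVP in the gas phase, and a barrier is counted from the minimum at the reactant end of the path. The calculation then gives a 46.9 kcal/mol barrier in electronic energy above the minimum at the reactant end of the path at ωB97M-V/def2-TZVP//B3LYP-D3(BJ)/def2-SVP in the gas phase. Across the whole step it gives a reaction energy of 1.9 kcal/mol in electronic energy between the minima at the two ends of the path at ωB97M-V/def2-TZVP//B3LYP-D3(BJ)/def2-SVP in the gas phase.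

What became of each guess? On the height of the climb, the blind forecast of 52.0 kcal/mol for the barrier in electronic energy above the minimum at the reactant end of the path at ωB97M-V/def2-TZVP//B3LYP-D3(BJ)/def2-SVP in the gas phase came out 5.1 kcal/mol too high. On the carbon-carbon bond, the blind forecast of 2.05 Å for C6-C7 at the transition state came out 0.43 Å too long. On the carbon-oxygen bond, the forecast of 1.95 Å for C1-O8 came out 0.27 Å too short. The place of the saddle point rests on the mean progress: on average the three forming and breaking bonds stand at 53% of their change in bond order. On that place, the blind forecast that the transition state would be central holds: this is a central transition state.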